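The question: how high is the barrier for loss of sulfur dioxide from `O=[S:6]1(=O)[CH2:4][CH:9]=[CH:1][C@@H:3]1OC(F)(F)F`, and which number is meant when one saddle point can be quoted in several kinds of energy?

The reactant is a five-membered ring with one sulfur atom. S6 carries two oxygen atoms and is bonded to C3 and C4. C3 bears the trifluoromethoxy group and one hydrogen, while C4 is a plain methylene carbon. C1 and C9 form the double bond of the ring, with C1 next to the substituted carbon and C9 next to C4. In the step, C3-S6 and C4-S6 break. C4-C9 and C1-C3 rise to double bonds, and C9-C1 drops to a single bond. Two molecules leave the step: `O=S=O` and the open-chain diene `C=C/C=C\OC(F)(F)F`.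

From the structures one would expect the oxygen lone pair on C3 to give weak support to positive character developing there as C3-S6 lengthens. The forecaster reasoned that this would lower the barrier slightly relative to the parent ring. It also reasoned that the trifluoromethyl group would weaken that donation, so the effect should be small. For the energy of the whole step, the forecaster reasoned that the very stable sulfur dioxide and the conjugated diene would offset the two lost carbon-sulfur bonds. It expected the conjugation of the diene with the oxygen to add a little stabilisation and the step to run slightly downhill.

For the numbers, energies are given in electronic energy at ωB97M-V/def2-TZVP//B3LYP-D3(BJ)/def2-SVP in the gas phase, unless something else is named, and a barrier is counted from the reactant at its lowest located minimum. The saddle point stands at a 32.4 kcal/mol barrier in electronic energy above the reactant at its lowest located minimum at ωB97M-V/def2-TZVP//B3LYP-D3(BJ)/def2-SVP in the gas phase. On the height of this saddle point, the blind forecast of 32.0 kcal/mol for the barrier in electronic energy above the reactant at its lowest located minimum at ωB97M-V/def2-TZVP//B3LYP-D3(BJ)/def2-SVP in the gas phase came out 0.4 kcal/mol too low, which counts as a hit.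

The other kinds of energy follow in turn. Zero-point motion gives a 30.7 kcal/mol barrier in electronic energy with zero-point energy above the reactant at its lowest located minimum at ωB97M-V/def2-TZVP//B3LYP-D3(BJ)/def2-SVP in the gas phase. Enthalpy comes next, as a 30.9 kcal/mol barrier in enthalpy above the reactant at its lowest located minimum at ωB97M-V/def2-TZVP//B3LYP-D3(BJ)/def2-SVP in the gas phase. The free energy of activation is the difference in free energy between the transition state and the reactant, both taken at the same temperature and standard state. The harmonic treatment yields a 30.7 kcal/mol barrier in free energy (harmonic, 1 atm) above the reactant at its lowest located minimum at ωB97M-V/def2-TZVP//B3LYP-D3(BJ)/def2-SVP in the gas phase. Grimme's handling of the low modes gives a 30.4 kcal/mol barrier in free energy (low modes after Grimme, 1 atm) above the reactant at its lowest located minimum at ωB97M-V/def2-TZVP//B3LYP-D3(BJ)/def2-SVP in the gas phase. The final choice is the standard state, and the harmonic treatment then yields a 30.7 kcal/mol barrier in free energy (harmonic, 1 M) above the reactant at its lowest located minimum at ωB97M-V/def2-TZVP//B3LYP-D3(BJ)/def2-SVP in the gas phase. Grimme's handling at that standard state gives a 30.4 kcal/mol barrier in free energy (low modes after Grimme, 1 M) above the reactant at its lowest located minimum at ωB97M-V/def2-TZVP//B3LYP-D3(BJ)/def2-SVP in the gas phase.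

The remaining question concerns the whole step, for which the calculation reports a reaction energy of 10.5 kcal/mol in electronic energy between the separate, relaxed molecules of the two sides at ωB97M-V/def2-TZVP//B3LYP-D3(BJ)/def2-SVP in the gas phase. The blind forecast of -6.0 kcal/mol for the reaction energy in electronic energy between the separate, relaxed molecules of the two sides at ωB97M-V/def2-TZVP//B3LYP-D3(BJ)/def2-SVP in the gas phase came out 16.5 kcal/mol too low.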